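`c1ccc(O/[CH:8]=[CH:7]/[CH2:2][SiH3:5])cc1`

Phenoxy oxygen on C8, silyl group on C2, and between them C7, bearing one hydrogen: that is what sits at the reacting atoms of `c1ccc(O/[CH:8]=[CH:7]/[CH2:2][SiH3:5])cc1>>c1ccc(O[C@@H:8]([SiH3:5])[CH:7]=[CH2:2])cc1`. As drawn, from left to right, this step is a 1,3-silyl shift of an allylsilane. The reactant is a chain of three carbons with silicon at one end and the phenoxy oxygen at the other. C8 carries that oxygen and one hydrogen and is double-bonded to C7. C2 is a methylene, joined to C7 by a single bond and to Si5. The double bond C7-C8 is drawn trans, with the phenoxy oxygen and C2 on opposite sides. Si5 carries three hydrogens and stays a silyl group on both sides of the arrow. The phenyl ring is attached to the oxygen, and the carbon-oxygen bond at C8 stays intact through the step. One bond forms and one breaks: Si5-C8 forms and Si5-C2 breaks. Si5 is bonded to C7 in neither structure. C2-C7 rises to a double bond, and C7-C8 drops to a single bond. No carbon of the chain changes its count of hydrogens, and neither side carries a formal charge. New in the product are the Si5-C8 bond and a terminal C2-C7 double bond: C8 is a saturated carbon bearing the phenoxy oxygen, the silyl group, C7 and one hydrogen, a stereocentre drawn in a single configuration, and C2 is a methylene end. Barriers from the reactant at its lowest located minimum, in electronic energy, in the gas phase, on geometries optimised at B3LYP-D3(BJ)/def2-SVP. +1.3 kcal/mol: by so much this step's barrier moves from M06-2X/def2-TZVP, 50.4 kcal/mol, to ωB97M-V/def2-TZVP, 51.7 kcal/mol. For that change the class's median is +1.5 kcal/mol over 138 steps computed alike; eight of ten lie between +1.1 kcal/mol and +2.0 kcal/mol; this step lies inside that span. In eight of ten or more of these steps the class's median, added to the barrier at M06-2X/def2-TZVP, gave the barrier at ωB97M-V/def2-TZVP to within 0.5 kcal/mol: on a next step of the class computed alike allow for that much. For this step too the sum came within the allowance: 51.9 kcal/mol, 0.2 kcal/mol from its barrier at ωB97M-V/def2-TZVP; without the median added the miss is 1.3 kcal/mol; this step is one of the 138 steps counted.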